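`C[C:7]#[N+:4][O-:8].CCS(=O)(=O)[C:5]#[N:9]`

What changes in this step, atom by atom, between its two starting molecules and its one product?

The ring of atoms in which the bonds change holds C7, N4, O8, C5 and N9, and all five carry their labels in the reaction as drawn: `C[C:7]#[N+:4][O-:8].CCS(=O)(=O)[C:5]#[N:9]>>CCS(=O)(=O)[c:5]1[o:8][n:4][c:7](C)[n:9]1`. The step drawn here, read from left to right, is a 1,3-dipolar cycloaddition of a nitrile oxide to a cyano group.

Take the left side one molecule at a time. The molecule `C[C:7]#[N+:4][O-:8]` is the nitrile oxide: a chain of three atoms, C7, N4 and O8, with C7-N4 drawn as a triple bond, a formal plus charge on N4 and a formal minus charge on O8. A methyl group sits on C7. The other molecule, `CCS(=O)(=O)[C:5]#[N:9]`, holds the cyano group, with C5 triple-bonded to N9, and an ethylsulfonyl group sits on C5 through its sulfur. The right side is one molecule, `CCS(=O)(=O)[c:5]1[n:9][c:7](C)[n:4][o:8]1`, a ring of five atoms with no formal charges drawn. Two bonds are new there: C7-N9, which joins the carbon of the nitrile oxide to the nitrogen of the cyano group, and O8-C5, which joins the oxygen of the nitrile oxide to the carbon of the cyano group. No link between two atoms is gone outright. C7-N4 and N9-C5 are drawn triple on the left, and each is drawn double on the right.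

A reaction energy here is the product side's energy less the reactant side's, taken between the separate, relaxed molecules of the two sides; throughout this class two molecules become one; the geometries, the harmonic frequencies and the energies all come from one level, B3LYP-D3(BJ)/def2-SVP in the gas phase; 298.15 K, every species an ideal gas at 1 atm. The correction of this step is +16.5 kcal/mol: its reaction energy is -59.0 kcal/mol in electronic energy and -42.5 kcal/mol in free energy. Two molecules end as one, so free motion has turned into vibration: the entropy term alone comes to +13.7 kcal/mol; the rest of the correction, +2.8 kcal/mol, is zero-point energy and thermal enthalpy. Over 22,021 computed steps of every class in which two molecules become one (up to 28 non-hydrogen atoms), the median of the corrections is +18.1 kcal/mol and four in five fall between +16.1 kcal/mol and +19.7 kcal/mol; for a step whose class is not counted, that gives: electronic reaction energy plus 18.1 kcal/mol, margin 2.0 kcal/mol. That count is mostly of cycloadditions, though, and a whole class of any kind can lie outside its margin, often at about 15 kcal/mol. Counting this class alone, 66 steps give a median correction of +17.4 kcal/mol, four in five between +16.2 kcal/mol and +18.4 kcal/mol; this step lies inside that range. The finer rule puts the reaction energy in free energy of a further step of the class at its electronic reaction energy plus 17.4 kcal/mol, margin 1.2 kcal/mol, that range's farthest reach from its median; what the margin covers is the correction's spread, not the error of a reaction energy. The coarser rule, worked on this step, gives -40.9 kcal/mol where the calculation has -42.5 kcal/mol: 1.6 kcal/mol apart, inside the coarser rule's margin of 2.0 kcal/mol. With the class's median instead, -59.0 kcal/mol plus 17.4 kcal/mol makes -41.6 kcal/mol, 0.9 kcal/mol away from the computed -42.5 kcal/mol, inside the class's margin of 1.2 kcal/mol; here the class's rule comes nearer.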